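At what point of its path does the saddle point of the step `C1CC1[N+:4](=[CH2:3])[O-:6].C/[CH:2]=[CH:8]/C=O>>C[C@H:2]1[O:6][N:4](C2CC2)[CH2:3][C@@H:8]1C=O` lie, and where does that point stand among steps of its class?

The bonds to be made are C3-C8 and O6-C2, and both run between the two partners. C3-N4 drops to a single bond, and C8-C2 drops to a single bond. The step drawn here, read from left to right, is a 1,3-dipolar cycloaddition of a nitrone to an alkene.

The nitrone `[CH2:3]=[N+:4]([O-:6])C1CC1` brings the chain of C3, N4 and O6. C3 is a methylene end, doubly bonded to N4. N4 carries the formal positive charge, and O6, singly bonded to N4, carries the formal negative charge. The remaining substituent on N4 is a cyclopropyl group, a ring of three carbons attached through one of them.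

The alkene `C/[CH:2]=[CH:8]/C=O` brings C2 and C8, joined by a double bond drawn trans. C2 bears a methyl group and one hydrogen. C8 bears an aldehyde group and one hydrogen. The two alkene carbons therefore carry different groups, and the drawn product states which end goes where: O6 is joined to C2, the carbon with the methyl group, and C3 is joined to C8, the carbon with the aldehyde group.

In the product `C[C@H:2]1[O:6][N:4](C2CC2)[CH2:3][C@@H:8]1C=O`, five atoms make up the ring, in the sequence O6, N4, C3, C8, C2 and back to O6. The formal charges on N4 and O6 are gone, and N4 is now a neutral nitrogen with bonds to O6, C3 and the cyclopropyl group. N4 and O6 stay joined, and that link is drawn as a single bond on both sides. C3 keeps its two hydrogens and is now a ring methylene between N4 and C8. C2 and C8 are neighbouring ring atoms, each drawn with a defined configuration, one holding the methyl group and the other the aldehyde group. The cyclopropyl group, the methyl group and the aldehyde group all come through as drawn in the reactants. The saddle point taken here has the shape exo, with the aldehyde's carbonyl group s-trans to the C8-C2 double bond, and at this saddle point the reacting atoms C3, N4, O6, C2 and C8 form a ring of five atoms.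

At B3LYP-D3(BJ)/def2-SVP in the gas phase: electronic energies, counted from the complex of the two partners; a bond's progress is the share made of its change in Wiberg bond order between the path's two ends. This step's barrier is 14.4 kcal/mol and its reaction energy -16.2 kcal/mol. The saddle point has C3-C8 at 2.24 Å (bond order 0.35) and O6-C2 at 1.96 Å (bond order 0.43). There the two forming bonds have come 41% of their way on the mean; in its class, 415 steps computed alike, the median is 39% and eight of ten lie between 30% and 42%: this step lies at the upper edge of that span, within a point of its end. Of these steps the half with a reaction energy of -20.9 kcal/mol or under has its saddle points at a median of 37%, the other half at 41%: in this class the bonds have come less far at the saddle points of the more downhill steps; this step is of the less downhill half. Its class beside two others computed alike, in the order of their median reaction energies; each gives that median and the median of how far the bonds have come at the saddle points: 166 steps of the kind an intramolecular Diels-Alder reaction: -36.3 kcal/mol, 35%; this step's own class, 415 steps: -20.9 kcal/mol, 39%; 46 steps of the kind a 1,3-shift of a silyl group from nitrogen to oxygen: +9.2 kcal/mol, 51%. On a next step of this step's class allow for 9 points to either side of the class's median: eight of ten or more of its steps lie within that; less far the more downhill that next step is.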